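The question is this: how far does the barrier of the step `CCC[c:1]1c[cH:3][cH:12][cH:2][c:8]1[O:10][CH2:9][CH:6]=[CH2:4]>>CCC[C:1]1=C[CH:3]=[CH:12][C@H:2]([CH2:4][CH:6]=[CH2:9])[C:8]1=[O:10]` differ from one level of theory to another on one set of optimised structures?

In the reactant, `[CH2:4]=[CH:6][CH2:9][O:10][c:8]1[cH:2][cH:12][cH:3]c[c:1]1CCC`, a six-membered carbon ring carries two neighbouring substituents. C8 bears O10, and O10 bears the allyl group through its methylene carbon C9. The chain runs on from C9 to C6 and ends in the terminal methylene carbon C4, joined to C6 by the double bond. C1, a ring neighbour of C8, carries the propyl group. C2, the other ring neighbour of C8, carries a hydrogen, and this is the ring carbon that the chain reaches in the product, `C=CC[C@H]1C=CC=C(CCC)C1=O`.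

Comparing the two sides, C2-C4 forms and O10-C9 breaks. C8-O10 rises to a double bond, C9-C6 rises to a double bond, and C6-C4 drops to a single bond. C2 ends up with its hydrogen and the allyl chain, now attached through C4. The step drawn here, read from left to right, is a Claisen-type [3,3]-sigmatropic rearrangement of an allyl vinyl or allyl aryl ether, sulfide or amine.

C2, C8, O10, C9, C6 and C4 are the six atoms of the ring at the saddle point, and its shape is a chair. That saddle point and the minima on both sides were optimised at B3LYP-D3(BJ)/def2-SVP; M06-2X/def2-TZVP and ωB97X-D/def2-TZVP are single points on those same geometries.

Two questions are open. What does each of the other levels do to the barrier, in direction and in size? And what barrier stands at each level? Throughout, unless something else is named, barriers are counted from the reactant at its lowest located minimum and given in electronic energy, in the gas phase, at B3LYP-D3(BJ)/def2-SVP.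

Taking the single-point levels in turn, with B3LYP-D3(BJ)/def2-SVP as the reference, M06-2X/def2-TZVP//B3LYP-D3(BJ)/def2-SVP gives a barrier, counted from the reactant at its lowest located minimum, that is 7.2 kcal/mol higher, in electronic energy in the gas phase. For the remaining level, with B3LYP-D3(BJ)/def2-SVP as the reference, ωB97X-D/def2-TZVP//B3LYP-D3(BJ)/def2-SVP gives a barrier, counted from the reactant at its lowest located minimum, that is 5.9 kcal/mol higher, in electronic energy in the gas phase.

The barriers themselves come next. With the saddle point and the minima on both sides kept as optimised at B3LYP-D3(BJ)/def2-SVP, the barrier in electronic energy above the reactant at its lowest located minimum in the gas phase comes to 33.7 kcal/mol at B3LYP-D3(BJ)/def2-SVP, 40.9 kcal/mol at M06-2X/def2-TZVP and 39.6 kcal/mol at ωB97X-D/def2-TZVP.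

What separates the two ends of the path at each level? For the geometry's own level, the calculation has a reaction energy of 9.9 kcal/mol at B3LYP-D3(BJ)/def2-SVP in the gas phase, in electronic energy, between the reactant and the product, each at its lowest located minimum. The first single-point level brings a reaction energy of 12.2 kcal/mol at M06-2X/def2-TZVP//B3LYP-D3(BJ)/def2-SVP in the gas phase, in electronic energy, between the reactant and the product, each at its lowest located minimum. With the remaining level comes a reaction energy of 8.5 kcal/mol at ωB97X-D/def2-TZVP//B3LYP-D3(BJ)/def2-SVP in the gas phase, in electronic energy, between the reactant and the product, each at its lowest located minimum.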